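In `CC(C)CC[S:4]C` the sulfur S4 bears a methyl group and a branched five-carbon chain, and in `N#C[CH2:8][Br:1]` the methylene carbon C8 bears a cyano group and the bromine Br1. The whole step is drawn as `CC(C)CC[S:4]C.N#C[CH2:8][Br:1]>>CC(C)CC[S@+:4](C)[CH2:8]C#N.[Br-:1]`. As drawn, from left to right, this step is a bimolecular alkylation of a sulfide by an alkyl halide to a sulfonium salt. Two bonds change: S4-C8 forms and C8-Br1 breaks. The right-hand side holds a sulfonium cation with its positive charge on S4 and a bromide anion.

From these structures alone, a forecaster would look first at the cyano group on C8. The forecaster judged that group to be the decisive feature. Its strong electron withdrawal and its pi system should stabilize the transition state. The forecaster reasoned that bromide was a good leaving group. The barrier should therefore lie clearly below that of an unactivated primary alkyl bromide. The forecaster reasoned that a polar medium would favour the emerging ion pair over the neutral reactants. That effect should bring the barrier down further. For the overall step, the forecaster pictured two neutral molecules going over into a cation and an anion. It reasoned that a strongly polar medium would largely compensate the cost of this charge separation. The forecaster argued that a strong carbon-sulfur bond would replace a weaker carbon-bromine bond. It expected an exothermic step.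

How high is the barrier, and what does that number count? Barriers are counted from the separated molecules; unless something else is named they are given in electronic energy, in a conductor-like polarizable continuum model of acetonitrile, at ωB97M-V/def2-TZVP//B3LYP-D3(BJ)/ma-def2-SVP (with p functions on hydrogen); the geometries were optimised in that medium too. For this saddle point the calculation gives a 17.4 kcal/mol barrier in electronic energy above the separated molecules at ωB97M-V/def2-TZVP//B3LYP-D3(BJ)/ma-def2-SVP (with p functions on hydrogen) in a conductor-like polarizable continuum model of acetonitrile. The blind forecast of 14.0 kcal/mol for the barrier in electronic energy above the separated molecules at ωB97M-V/def2-TZVP//B3LYP-D3(BJ)/ma-def2-SVP (with p functions on hydrogen) in a conductor-like polarizable continuum model of acetonitrile came out 3.4 kcal/mol too low.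

That number is one of several for the same saddle point, and bare electronic energy stands at the start of a series. Next comes a 17.6 kcal/mol barrier in electronic energy with zero-point energy above the separated molecules at ωB97M-V/def2-TZVP//B3LYP-D3(BJ)/ma-def2-SVP (with p functions on hydrogen) in a conductor-like polarizable continuum model of acetonitrile. The series continues with a 17.9 kcal/mol barrier in enthalpy above the separated molecules at ωB97M-V/def2-TZVP//B3LYP-D3(BJ)/ma-def2-SVP (with p functions on hydrogen) in a conductor-like polarizable continuum model of acetonitrile. The free energy of activation is the gap in Gibbs energy between the saddle point and its starting species at a given temperature and standard state. For this step the calculation arrives at a 28.7 kcal/mol barrier in free energy (harmonic, 1 atm) above the separated molecules at ωB97M-V/def2-TZVP//B3LYP-D3(BJ)/ma-def2-SVP (with p functions on hydrogen) in a conductor-like polarizable continuum model of acetonitrile. A change in the treatment of the low modes brings a 29.9 kcal/mol barrier in free energy (low modes after Grimme, 1 atm) above the separated molecules at ωB97M-V/def2-TZVP//B3LYP-D3(BJ)/ma-def2-SVP (with p functions on hydrogen) in a conductor-like polarizable continuum model of acetonitrile. The other standard state gives a 26.8 kcal/mol barrier in free energy (harmonic, 1 M) above the separated molecules at ωB97M-V/def2-TZVP//B3LYP-D3(BJ)/ma-def2-SVP (with p functions on hydrogen) in a conductor-like polarizable continuum model of acetonitrile and a 28.0 kcal/mol barrier in free energy (low modes after Grimme, 1 M) above the separated molecules at ωB97M-V/def2-TZVP//B3LYP-D3(BJ)/ma-def2-SVP (with p functions on hydrogen) in a conductor-like polarizable continuum model of acetonitrile.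

All of these start from the separated molecules. The minimum at the reactant end of the path, the complex of the two partners, offers a second starting point. Counted from the complex of the two partners the barrier in electronic energy at B3LYP-D3(BJ)/ma-def2-SVP (with p functions on hydrogen) in a conductor-like polarizable continuum model of acetonitrile is 4.0 kcal/mol higher than counted from the separated molecules. One caution: in a basis of this size each partner borrows the other's basis functions once the two are close, which lowers the complex and the transition state by a few kcal/mol against the separated molecules (basis-set superposition). The count now begins at the complex itself. From this zero the saddle point stands at a 20.7 kcal/mol barrier in electronic energy above the complex of the two partners at ωB97M-V/def2-TZVP//B3LYP-D3(BJ)/ma-def2-SVP (with p functions on hydrogen) in a conductor-like polarizable continuum model of acetonitrile. The same zero yields a 19.9 kcal/mol barrier in enthalpy above the complex of the two partners at ωB97M-V/def2-TZVP//B3LYP-D3(BJ)/ma-def2-SVP (with p functions on hydrogen) in a conductor-like polarizable continuum model of acetonitrile. The corresponding free-energy figure is a 22.0 kcal/mol barrier in free energy (harmonic, 1 M) above the complex of the two partners at ωB97M-V/def2-TZVP//B3LYP-D3(BJ)/ma-def2-SVP (with p functions on hydrogen) in a conductor-like polarizable continuum model of acetonitrile.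

What remains is where the step leads. The path has a -9.0 kcal/mol reaction energy in electronic energy between the minima at the two ends of the path at ωB97M-V/def2-TZVP//B3LYP-D3(BJ)/ma-def2-SVP (with p functions on hydrogen) in a conductor-like polarizable continuum model of acetonitrile. The geometry level gives a -9.4 kcal/mol reaction energy in electronic energy between the minima at the two ends of the path at B3LYP-D3(BJ)/ma-def2-SVP (with p functions on hydrogen) in a conductor-like polarizable continuum model of acetonitrile. The step has a -5.1 kcal/mol reaction energy in electronic energy between the separate, relaxed molecules of the two sides at ωB97M-V/def2-TZVP//B3LYP-D3(BJ)/ma-def2-SVP (with p functions on hydrogen) in a conductor-like polarizable continuum model of acetonitrile. On the energy of the overall step, the blind forecast of -6.0 kcal/mol for the reaction energy in electronic energy between the separate, relaxed molecules of the two sides at ωB97M-V/def2-TZVP//B3LYP-D3(BJ)/ma-def2-SVP (with p functions on hydrogen) in a conductor-like polarizable continuum model of acetonitrile came out 0.9 kcal/mol too low, which counts as a hit.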